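The bonds to make and break can be read straight off the drawing, `C[C@@H:7]([C:3]#N)/[C:8](N)=[N:6]/N>>C/[CH:7]=[C:8](\N)[N:6](N)[C:3]#N`. N6-C3 has to form and C7-C3 has to break. The steps of its class are taken from two public data sets and computed anew: those in which the same pattern of bonds between the same elements forms, breaks and changes in order.

Start with the molecule on the left, an open chain with no ring in it. C7 is a stereocentre and carries four different things: a methyl group, a hydrogen, the cyano carbon C3 and the carbon C8. C8 holds an amino group and is double-bonded to N6. N6 in turn carries another amino group, joined through a nitrogen-nitrogen single bond. C3 is triple-bonded to its nitrogen, and that triple bond is drawn the same on both sides of the arrow.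

The job, then, is to move the cyano group from C7 to N6, with C8 standing between those two atoms. The cyano group travels whole, attached through C3 on both sides. C7-C3 breaks and N6-C3 is the new bond. C7-C8 rises to a double bond, and C8-N6 drops to a single bond. Every hydrogen stays where it was drawn: C7 keeps its hydrogen, and both amino groups stay on the atoms that held them.

What is new in the product is the C7-C8 double bond, so C7 has stopped being a stereocentre, and N6 now bears the cyano group beside its amino group and C8. At the saddle point the reacting atoms form a ring of four atoms: C3, C7, C8 and N6.

Barriers from the minimum at the reactant end of the path, in electronic energy, in the gas phase, on geometries optimised at B3LYP-D3(BJ)/def2-SVP. Between M06-2X/def2-TZVP and ωB97M-V/def2-TZVP this step's barrier moves by -0.4 kcal/mol: from 60.6 kcal/mol to 60.2 kcal/mol. In its class, 282 steps computed alike, the same change comes to -0.1 kcal/mol in the median and to between -0.8 kcal/mol and +1.0 kcal/mol in eight of ten: this step lies inside that span. Between M06-2X/def2-TZVP and ωB97M-V/def2-TZVP the class's median move is small, -0.1 kcal/mol: on a next step of this class computed alike it is the allowance that counts: 1.1 kcal/mol around the barrier at M06-2X/def2-TZVP with the median added, as in eight of ten or more of these steps. For this step too the sum came within the allowance: 60.5 kcal/mol, 0.3 kcal/mol from its barrier at ωB97M-V/def2-TZVP; with nothing added the two barriers lie 0.4 kcal/mol apart; this step is one of the 282 steps counted.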